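On the left of `Fc1cc(F)cc([C@@H:2]([CH:9]=[CH2:5])[S:3][C:6]#[N:7])c1>>Fc1cc(F)cc(/[CH:2]=[CH:9]\[CH2:5][N:7]=[C:6]=[S:3])c1`, C2 carries a hydrogen, a difluorophenyl ring, the vinyl group C9-C5 and the sulfur S3. S3 bears the cyano group, in which C6 is triple-bonded to N7. C5 is a methylene end, and C9 is the alkene carbon joined to C2. The drawing requires that N7-C5 forms and S3-C2 breaks. C2-C9 rises to a double bond and C9-C5 drops to a single bond, while C6-S3 rises to a double bond and C6-N7 drops from a triple to a double bond. The reacting atoms C2, S3, C6, N7, C5 and C9 form a ring of six atoms at the transition state.

As drawn, from left to right, this step is a [3,3]-sigmatropic rearrangement of an allylic cyanate or thiocyanate to an isocyanate or isothiocyanate.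

The forecaster reasoned that the aryl group would stabilize partial positive character at C2 in the transition state. The forecaster judged that the two fluorines would make the ring somewhat electron poor, but it expected a barrier lowered relative to a simple alkyl case. The forecaster thought the carbon-sulfur bond of the thiocyanate weak and the nitrogen lone pair a ready nucleophilic terminus. It expected the unsubstituted end C5 to work against this. The forecaster concluded that the benzylic activation should keep the barrier on the low side. For the other end of the path, the forecaster expected the isothiocyanate group to make the product more stable, and it expected the same of the conjugation between C2-C9 and the aryl ring. It reasoned that the cis alkene would cost a little. It concluded that the step should be moderately exothermic.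

For the energies of this step, unless something else is named, an energy here is an electronic energy at ωB97M-V/def2-TZVP on geometries from B3LYP-D3(BJ)/def2-SVP in the gas phase and a barrier is counted from the reactant at its lowest located minimum. On the height of the climb, the calculation gives a barrier of 25.6 kcal/mol at ωB97M-V/def2-TZVP//B3LYP-D3(BJ)/def2-SVP in the gas phase, in electronic energy, above the reactant at its lowest located minimum. The blind forecast of 23.0 kcal/mol for the barrier in electronic energy above the reactant at its lowest located minimum at ωB97M-V/def2-TZVP//B3LYP-D3(BJ)/def2-SVP in the gas phase turned out 2.6 kcal/mol too low.

With zero-point energy included, the saddle point shows a barrier of 25.6 kcal/mol at ωB97M-V/def2-TZVP//B3LYP-D3(BJ)/def2-SVP in the gas phase, in electronic energy with zero-point energy, above the reactant at its lowest located minimum. The enthalpy of activation is the enthalpy difference between the transition state and the reactant: the electronic energy difference plus the zero-point and thermal energy of each. For this step the calculation has a barrier of 25.0 kcal/mol at ωB97M-V/def2-TZVP//B3LYP-D3(BJ)/def2-SVP in the gas phase, in enthalpy, above the reactant at its lowest located minimum. Harmonic vibrations at the pressure standard state yield a barrier of 26.8 kcal/mol at ωB97M-V/def2-TZVP//B3LYP-D3(BJ)/def2-SVP in the gas phase, in free energy (harmonic, 1 atm), above the reactant at its lowest located minimum. The molar standard state, with the same vibrations, yields a barrier of 26.8 kcal/mol at ωB97M-V/def2-TZVP//B3LYP-D3(BJ)/def2-SVP in the gas phase, in free energy (harmonic, 1 M), above the reactant at its lowest located minimum. The treatment of low modes after Grimme brings a barrier of 26.3 kcal/mol at ωB97M-V/def2-TZVP//B3LYP-D3(BJ)/def2-SVP in the gas phase, in free energy (low modes after Grimme, 1 atm), above the reactant at its lowest located minimum. That treatment at the molar standard state brings a barrier of 26.3 kcal/mol at ωB97M-V/def2-TZVP//B3LYP-D3(BJ)/def2-SVP in the gas phase, in free energy (low modes after Grimme, 1 M), above the reactant at its lowest located minimum.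

The step leads to a reaction energy of -6.5 kcal/mol at ωB97M-V/def2-TZVP//B3LYP-D3(BJ)/def2-SVP in the gas phase, in electronic energy, between the minima at the two ends of the path. The geometry calculation has a reaction energy of -15.2 kcal/mol at B3LYP-D3(BJ)/def2-SVP in the gas phase, in electronic energy, between the minima at the two ends of the path. The step also carries a reaction energy of -6.5 kcal/mol at ωB97M-V/def2-TZVP//B3LYP-D3(BJ)/def2-SVP in the gas phase, in electronic energy, between the reactant and the product, each at its lowest located minimum. The blind forecast of -12.0 kcal/mol for the reaction energy in electronic energy between the reactant and the product, each at its lowest located minimum at ωB97M-V/def2-TZVP//B3LYP-D3(BJ)/def2-SVP in the gas phase turned out 5.5 kcal/mol too low.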